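Which groups sit on the reacting atoms of `c1csc([C:9]#[N+:1][O-:3])c1.C/[CH:6]=[CH:4]/Br>>C[C@H:6]1[O:3][N:1]=[C:9](c2cccs2)[C@@H:4]1Br`? C9 carries a thiophene ring, joined through the ring carbon next to sulfur, and a triple bond to N1. N1 bears a formal positive charge and is bonded to O3, which bears a formal negative charge. In the other molecule, C4 and C6 share a double bond. C4 carries the bromine and one hydrogen, and C6 carries the methyl group and one hydrogen.

Which bonds change in the drawing? Two bonds form: C9-C4 and O3-C6. C4-C6 drops to a single bond. C9-N1, triple on the left, is double in the product. The step drawn here, read from left to right, is a 1,3-dipolar cycloaddition of a nitrile oxide to an alkene. At the saddle point the reacting atoms form a ring of five atoms.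

How high is the barrier at the level where the structures were found? The saddle point and the minima on both sides were optimised at B3LYP-D3(BJ)/def2-SVP, and every other level here is a single point on those geometries. What follows is electronic energy at B3LYP-D3(BJ)/def2-SVP in the gas phase, with each barrier counted from the separated molecules, wherever nothing else is named. The step then has a barrier of 9.4 kcal/mol at B3LYP-D3(BJ)/def2-SVP in the gas phase, in electronic energy, above the separated molecules. Its overall energy change is a reaction energy of -45.5 kcal/mol at B3LYP-D3(BJ)/def2-SVP in the gas phase, in electronic energy, between the separate, relaxed molecules of the two sides.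

What remains once the dispersion term is left out of the energy? The calculation then gives a barrier of 17.9 kcal/mol at B3LYP/def2-SVP//B3LYP-D3(BJ)/def2-SVP in the gas phase, in electronic energy, above the separated molecules. Beside it stands a reaction energy of -37.3 kcal/mol at B3LYP/def2-SVP//B3LYP-D3(BJ)/def2-SVP in the gas phase, in electronic energy, between the separate, relaxed molecules of the two sides. At B3LYP-D3(BJ)/def2-SVP, in electronic energy, the D3(BJ) dispersion term lowers the barrier, counted from the separated molecules, by 8.5 kcal/mol.

What does a change of basis set do, with the dispersion term kept? This step now carries a barrier of 11.8 kcal/mol at B3LYP-D3(BJ)/def2-TZVP//B3LYP-D3(BJ)/def2-SVP in the gas phase, in electronic energy, above the separated molecules. The overall change comes to a reaction energy of -41.7 kcal/mol at B3LYP-D3(BJ)/def2-TZVP//B3LYP-D3(BJ)/def2-SVP in the gas phase, in electronic energy, between the separate, relaxed molecules of the two sides. Going from B3LYP-D3(BJ)/def2-SVP to B3LYP-D3(BJ)/def2-TZVP//B3LYP-D3(BJ)/def2-SVP, in electronic energy in the gas phase, raises the barrier, counted from the separated molecules, by 2.4 kcal/mol.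

And with another functional on the original basis set? The saddle point now lies at a barrier of 13.9 kcal/mol at ωB97X-D/def2-SVP//B3LYP-D3(BJ)/def2-SVP in the gas phase, in electronic energy, above the separated molecules. The product side comes with a reaction energy of -50.5 kcal/mol at ωB97X-D/def2-SVP//B3LYP-D3(BJ)/def2-SVP in the gas phase, in electronic energy, between the separate, relaxed molecules of the two sides. Going from B3LYP-D3(BJ)/def2-SVP to ωB97X-D/def2-SVP//B3LYP-D3(BJ)/def2-SVP, in electronic energy in the gas phase, raises the barrier, counted from the separated molecules, by 4.5 kcal/mol.

Two further functionals remain, each with the basis set of the earlier single point. What does the first of them give? The calculation arrives at a barrier of 17.4 kcal/mol at M06-2X/def2-TZVP//B3LYP-D3(BJ)/def2-SVP in the gas phase, in electronic energy, above the separated molecules. For the whole step there is a reaction energy of -47.8 kcal/mol at M06-2X/def2-TZVP//B3LYP-D3(BJ)/def2-SVP in the gas phase, in electronic energy, between the separate, relaxed molecules of the two sides. Going from B3LYP-D3(BJ)/def2-SVP to M06-2X/def2-TZVP//B3LYP-D3(BJ)/def2-SVP, in electronic energy in the gas phase, raises the barrier, counted from the separated molecules, by 8.0 kcal/mol.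

What does the last one give? This time the saddle point stands at a barrier of 13.7 kcal/mol at ωB97M-V/def2-TZVP//B3LYP-D3(BJ)/def2-SVP in the gas phase, in electronic energy, above the separated molecules. The two sides of the step are separated by a reaction energy of -52.1 kcal/mol at ωB97M-V/def2-TZVP//B3LYP-D3(BJ)/def2-SVP in the gas phase, in electronic energy, between the separate, relaxed molecules of the two sides. Going from B3LYP-D3(BJ)/def2-SVP to ωB97M-V/def2-TZVP//B3LYP-D3(BJ)/def2-SVP, in electronic energy in the gas phase, raises the barrier, counted from the separated molecules, by 4.3 kcal/mol.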